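A: Look at the substrate as drawn, `CC(C)[C:8]([O:2][CH2:5][CH:7]=[CH2:9])=[CH2:3]`. An isopropyl group sits on C8, the vinyl carbon bonded to O2. C3, the other vinyl carbon, is a bare methylene end. O2 also holds the allyl unit: C5 is a methylene, C7 carries one hydrogen and C9 is a methylene end. The isopropyl group on C8 is the one substituent on the reacting atoms.

B: And what has to change among those atoms?

A: C3 and C9 are the two ends that can meet. C3-C9 forms and O2-C5 breaks. C8-O2 rises to a double bond, and C5-C7 rises to a double bond. C3-C8 drops to a single bond, and C7-C9 drops to a single bond. The result is the ketone `[CH2:5]=[CH:7][CH2:9][CH2:3][C:8](=[O:2])C(C)C`, with the isopropyl group still on C8, now the carbonyl carbon.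

B: Then where is the fork? Both routes start from one molecule and end at one ketone.

A: In the shape alone. The whole change is `CC(C)[C:8]([O:2][CH2:5][CH:7]=[CH2:9])=[CH2:3]>>CC(C)[C:8](=[O:2])[CH2:3][CH2:9][CH:7]=[CH2:5]`, and it runs through a ring of six reacting atoms at the transition state. One path takes that ring as a chair, the other as a boat. The bonds that change are the same on both.

B: What would one guess from the structures alone?

A: The forecaster reasoned that the chair would keep the forming and breaking bonds staggered. It thought that the boat would eclipse the two halves and bring hydrogens on C5 and C3 into closer contact. It judged that the isopropyl group on C8 would be accommodated equally in both shapes. The forecaster expected that the chair path would have the lower barrier, and that the eclipsing penalty in the boat would set a clear gap. The level is ωB97M-V/def2-TZVP//B3LYP-D3(BJ)/def2-SVP in the gas phase and the energies are given in electronic energy, unless something else is named; a barrier is counted from the reactant at its lowest located minimum. On the order of the two barriers, the blind forecast that the chair path would have the lower barrier holds: the barrier in electronic energy above the reactant at its lowest located minimum at ωB97M-V/def2-TZVP//B3LYP-D3(BJ)/def2-SVP in the gas phase on the chair path, 33.2 kcal/mol, is lower than that on the boat path, 36.9 kcal/mol. The blind forecast of 5.0 kcal/mol for the gap by which the chair path would lie below the other, both barriers taken in electronic energy above the reactant at its lowest located minimum at ωB97M-V/def2-TZVP//B3LYP-D3(BJ)/def2-SVP in the gas phase, came out 1.3 kcal/mol too large, which counts as a hit.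

B: How do the two saddle points look, beginning with the boat?

A: Bond orders are Wiberg bond orders in the IAO basis, at B3LYP-D3(BJ)/def2-SVP. The boat saddle point shows 2.39 Å for C3-C9 and 1.95 Å for O2-C5 at the boat transition state. In that structure the two forming and breaking bonds have made 44% of their change in bond order on average, and at the boat transition state, O2-C5 is further along than C3-C9. The path comes with a synchronicity of 0.71 at the boat transition state.

B: And the chair?

A: Its optimised structure has 2.35 Å for C3-C9 and 1.89 Å for O2-C5 at the chair transition state. Here the two forming and breaking bonds have made 41% of their change in bond order on average, with a synchronicity of 0.76 at the chair transition state. At the chair transition state, C3-C9 is less advanced than O2-C5. As for the position along the path, the transition state is central in both paths.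

B: Where does that leave the two paths?

A: The chair path is favoured over the boat path, of the paths computed, and the barrier in electronic energy above the reactant at its lowest located minimum at ωB97M-V/def2-TZVP//B3LYP-D3(BJ)/def2-SVP in the gas phase of the boat path lies 3.7 kcal/mol above that of the chair path.

B: What separates the two saddle points, bond by bond? Start with the forming bond.

A: In the calculation, C3-C9 at the chair transition state, 2.35 Å, is shorter than that bond at the boat transition state, 2.39 Å.

B: The breaking bond?

A: There O2-C5 at the boat transition state, 1.95 Å, is longer than that bond at the chair transition state, 1.89 Å.

B: And the overall progress of those two bonds?

A: On that count, the mean share of their change in bond order that the two forming and breaking bonds have made at the chair transition state, 41%, and that at the boat transition state, 44%, are about the same.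

B: What about the energy of the reaction itself?

A: Both paths end in the same ketone, and the reaction energy in electronic energy between the separate, relaxed molecules of the two sides at ωB97M-V/def2-TZVP//B3LYP-D3(BJ)/def2-SVP in the gas phase on the chair path, -20.4 kcal/mol, and that on the boat path, -20.4 kcal/mol, are about the same.

B: And the barriers at the level used for the geometries?

A: There, the barrier in electronic energy above the reactant at its lowest located minimum at B3LYP-D3(BJ)/def2-SVP in the gas phase on the boat path, 30.7 kcal/mol, is higher than that on the chair path, 27.9 kcal/mol.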